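`c1c([c:8]c(OC[CH:7]=[CH2:9])c(c1)OC)[C@H]1N(NC(=O)c2cc(Br)c(Br)n2C)C(CCS1)=O`

The bonds to look at are C9-C8 and C9-C7, in this step: `c1c([c:8]c(OC[CH:7]=[CH2:9])c(c1)OC)[C@H]1N(NC(=O)c2cc(Br)c(Br)n2C)C(CCS1)=O>>O=C1CCS[C@@H](c2[c:8]3c(OC[CH:7][CH2:9]3)c(OC)cc2)N1NC(=O)c1n(C)c(Br)c(Br)c1`. C9-C8 forms. C9-C7 turns into a single bond. Nothing is drawn as breaking. In kind, the step is an attack of an aryl radical on an allyl group that makes a six-membered ring.

What sits around the reacting atoms? C8 is the benzene ring carbon that carries the open valence in the reactant. One of its neighbours in the ring bears the ether oxygen, and that oxygen is tied through a methylene group to C7. The other neighbour bears the ring that holds sulfur and nitrogen, with its amide arm and dibromopyrrole. A methoxy group stands on the ring carbon next to the one with the ether oxygen. C9 is the bare methylene terminus of the alkene. In the product the open valence stands on C7.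

How close does C9 come to C8 in the transition state? Has C9-C7 changed there at all? The computed structure has a C9-C8 length of 2.35 Å in the transition state, with a C9-C7 length of 1.34 Å at the transition state. For comparison there is C9-C7 measuring 1.33 Å in the path's first minimum. Next to these stand C9-C8 measuring 1.51 Å at the end of the path and C9-C7 measuring 1.49 Å at the product end of the path.

How high is the barrier, and where does the step finish? For the energies, the measure is gas-phase free energy (low modes after Grimme, 298 K, 1 atm), from the path's first minimum. Behind geometries and energies stands OrbMol v2, which is a neural network potential. The calculation returns a 7.9 kcal/mol barrier. For the whole step it finds a -33.6 kcal/mol reaction energy, from the first minimum to the last. The barrier belongs to one initial conformer. The potential was fitted to ωB97M-V/def2-TZVPD.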